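`CC(C)[C:5](C)=[C:2]=O.FC(F)(F)[CH:3]=[O:1]`

Reading the groups off the drawing, starting at C5: it carries a methyl group and an isopropyl group, and it is double-bonded to C2. The isopropyl group is attached through its central carbon, which bears one hydrogen and two methyl groups. C2 is double-bonded on its other side to an oxygen that has no label, so C5, C2 and that oxygen make up the cumulated unit of a ketene: `CC(C)[C:5](C)=[C:2]=O`. C2 carries no other group.

The partner is trifluoroacetaldehyde: `FC(F)(F)[CH:3]=[O:1]`. C3 is its carbonyl carbon, double-bonded to O1, and it carries one hydrogen and a trifluoromethyl group. O1 has no other neighbour. As drawn, neither molecule has a ring or a formal charge.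

Now the atoms that react. C5-C3 forms and C2-O1 forms in the same step, while C5-C2 drops to a single bond and C3-O1 drops to a single bond. So the ketene's end carbon joins the aldehyde's carbon, and its central carbon joins the aldehyde's oxygen.

The product is `CC(C)[C@:5]1(C)[C:2](=O)[O:1][C@H:3]1C(F)(F)F`. This molecule holds a ring of four atoms. Going round it, the order is C5, C2, O1, C3, and back to C5. The methyl and isopropyl groups stay on C5, which now has four carbon neighbours. The hydrogen and the trifluoromethyl group stay on C3, which is bonded to O1 and C5. C2 keeps its unlabelled oxygen as a double bond and is singly bonded to O1, so the ring is a cyclic ester with O1 as its ring oxygen. C5 and C3 are ring neighbours, and the drawing gives each a defined configuration.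

32 reactions that we have computed ourselves make up a card of this reaction's class: each, as drawn, a [2+2] cycloaddition of a ketene with a carbonyl compound to a beta-lactone, each with a path that joins its two ends; all of them pair a disubstituted ketene with an aliphatic aldehyde, and vary in the second group, beside methyl, on the ketene's end carbon and in the group on the aldehyde's carbonyl carbon. At ωB97M-V/def2-TZVP//B3LYP-D3(BJ)/def2-SVP in the gas phase, all energies are electronic; a barrier counts from the separated molecules. The card's barriers have a median of 22.8 kcal/mol; eight of ten lie between 16.3 kcal/mol and 26.7 kcal/mol. Tried on its own members, each left out in turn, the median of the others misses the calculated barrier by 3.5 kcal/mol on the mean; 25% of these estimates lie within two kcal/mol. For this reaction the estimate, the median of the other members, is 22.9 kcal/mol. Its calculated barrier is 18.5 kcal/mol. Among the card's barriers this one lies inside the span that holds eight of ten. The estimate is 4.4 kcal/mol too high; this miss is larger than the card's mean error, 3.5 kcal/mol. At the saddle point, for C5-C3 the card's middle eight tenths run from 2.13 Å to 2.56 Å, the card's estimate is 2.35 Å, the calculated length 1.94 Å; for C2-O1 the card's middle eight tenths run from 1.66 Å to 2.14 Å, the card's estimate is 1.84 Å, the calculated length 2.22 Å. By how far its bonds have changed, this is an early transition state.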